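Start with what you can read off the drawing: `CC/[CH:1]=[CH:6]/C(=[OH+])/[CH:4]=[CH:3]/C(F)(F)F>>CC[C@@H:1]1[CH+:6]C(O)=[CH:4][C@H:3]1C(F)(F)F`. Take the left side and walk along the chain. In the middle stands a carbon atom, unlabelled, doubly bonded to an oxygen, and that oxygen carries a hydrogen and the positive charge. Two atoms are joined directly to this carbon, C6 on one side and C4 on the other, and each of them carries one hydrogen. C6 is doubly bonded to C1, and C4 is doubly bonded to C3. Now the groups. C1 carries an ethyl group and one hydrogen. C3 carries a trifluoromethyl group and one hydrogen. You see, then, that the two groups sit on the outer atoms of the two double bonds.

Compare the right side. C1-C3 forms, and it is the one bond drawn as new. The open chain has become a ring of five carbon atoms. C1-C6 drops to a single bond, and C4-C3 drops to a single bond. The oxygen is now a hydroxyl group on the ring, the ring carbon that bears it is doubly bonded to C4, and the positive charge is drawn on C6.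

As drawn, from left to right, this step is a Nazarov cyclisation.

Now fix the terms for what comes. Unless something else is named, an energy here is an electronic energy at B3LYP-D3(BJ)/def2-SVP in the gas phase, and a barrier is counted from the minimum at the reactant end of the path. Bond orders are Wiberg bond orders in the IAO basis and charges are IAO charges. Along the path the bonds change in one stage.

Now keep your eye on C1 and C3. 50% into the stretch of the path in which the bonds change, the electronic energy at B3LYP-D3(BJ)/def2-SVP in the gas phase stands at 18.0 kcal/mol above the minimum at the reactant end of the path; C1-C3 is 2.32 Å long (bond order 0.21). Where does the transition state lie? The transition state lies at 68% of the stretch of the path in which the bonds change. And how far has the bond change come there? Judged by how far the bond change has come at the transition state, 45% (under 40% early, over 60% late), the transition state is central; the per cent of the stretch says where it lies on the way, which is another measure. What about C1-C3 on its own: at what point of the stretch does it reach half of its change? C1-C3 reaches half of its change at 70% of the stretch of the path in which the bonds change.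

How high is that transition state? The calculation finds a barrier in electronic energy above the minimum at the reactant end of the path at B3LYP-D3(BJ)/def2-SVP in the gas phase that comes to 20.4 kcal/mol. Beside that barrier stands a barrier in electronic energy above the minimum at the reactant end of the path at ωB97M-V/def2-TZVP//B3LYP-D3(BJ)/def2-SVP in the gas phase that comes to 20.0 kcal/mol.

Look at C1-C3 once more. 99% into the stretch of the path in which the bonds change, the electronic energy at B3LYP-D3(BJ)/def2-SVP in the gas phase stands at 8.9 kcal/mol above the minimum at the reactant end of the path; C1-C3 is 1.59 Å long (bond order 0.91). The point at 99% of that stretch is not the path's end: its energy stands 4.3 kcal/mol above the minimum at the product end of the path. The step comes with a reaction energy in electronic energy between the minima at the two ends of the path at B3LYP-D3(BJ)/def2-SVP in the gas phase that comes to 4.6 kcal/mol.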